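Let us put the step on the board: `CC([N:5]1CCN(CC1)c1c2occc2ccc1)C.[CH3:2][Br:4]>>c1(c2occc2ccc1)N1CC[N+:5]([CH3:2])(C(C)C)CC1.[Br-:4]`. N5 carries an isopropyl group and has two ring methylene groups beside it. C2 carries three hydrogens and Br4, and nothing else. The substrate holds a six-membered ring with two nitrogens, and the second nitrogen bears a benzofuranyl group. The step is an SN2 attack on an alkyl halide by a tertiary amine. Between the two sides of the drawing, N5-C2 forms and C2-Br4 breaks. In the product N5 bears a formal positive charge, and Br4 stands alone as bromide.

How high is the barrier of this step? And what do we mean by the barrier: which kind of energy, and counted from where? Before any energy goes on the board, we write down the setting: gas-phase electronic energy, with barriers counted from the isolated molecules, unless said otherwise. Both energies and geometries were produced by OrbMol v2, a neural network potential. The calculation gives this step a barrier that comes to 21.9 kcal/mol in electronic energy above the isolated molecules. The path started from one initial conformer.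

Now the kind of energy. What do we find when we leave the bare electronic energy behind? The treatment of low modes after Grimme places the entropy of each vibration between that of a harmonic oscillator and that of a free rotor, the softer the vibration the closer to the rotor, while zero-point energy and enthalpy stay harmonic. With that treatment, the same saddle point carries a barrier that comes to 35.1 kcal/mol in free energy (low modes after Grimme, at 298 K and 1 atm) above the separated molecules. On the scale of free energy, the barrier counted from the separated molecules stands 13.2 kcal/mol above its value in electronic energy.

Then the count itself. Two molecules take part in this step, so we have two places to measure from. What does the second one give? Returning to electronic energy, the same saddle point carries a barrier that comes to 25.0 kcal/mol in electronic energy above the two partners' complex. Counting from the partners' complex instead of the separate molecules puts 3.1 kcal/mol on the electronic barrier. In free energy, the calculation assigns it a barrier that comes to 28.0 kcal/mol in free energy above the two partners' complex. The potential was trained to match ωB97M-V/def2-TZVPD.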